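`c1(c(Cl)cc(C(OCC)=O)cn1)N1CCN(C(=O)N[C:9](c2ccccc2)=[CH2:1])CC1.C[C:3](C)C`

One bond has to form, C1-C3, and none has to break: `c1(c(Cl)cc(C(OCC)=O)cn1)N1CCN(C(=O)N[C:9](c2ccccc2)=[CH2:1])CC1.C[C:3](C)C>>CCOC(=O)c1cnc(c(c1)Cl)N1CCN(C(=O)N[C:9]([CH2:1][C:3](C)(C)C)c2ccccc2)CC1`. Between the two sides, C1-C9 falls to a single bond.

What sits on the reacting atoms? C1 is a methylene carbon with two hydrogens and with C9 as its only carbon neighbour. C9 bears a phenyl ring and the nitrogen of a urea group, and that nitrogen carries a hydrogen. C3 is the radical centre of the tert-butyl radical, with three methyl groups on it. In the product, C3 has four carbon neighbours and the radical centre is C9. As drawn, the step is an attack of a carbon radical at the unsubstituted end of a vinyl arene.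

Two lengths have to be known. How far apart do C1 and C3 stand at the saddle point? And how far has C1-C9 moved from its double-bond length there? The computed structure has C1-C3 measuring 2.32 Å at the transition state and C1-C9 at 1.36 Å at the transition state. A length means little without a scale. For the carbon-carbon double bond, the scale is C1-C9 at 1.33 Å at the reactant end of the path and C1-C9 at 1.50 Å in the path's last minimum. The matching length for the other bond is C1-C3 at 1.55 Å in the path's last minimum.

Only now is an energy worth asking for. What is the barrier, and where does the step finish? For the energies, counting starts at the complex of both partners, in gas-phase electronic energy. The origin of the energies and geometries is a neural network potential named OrbMol v2. The computation returns a 3.8 kcal/mol barrier. The step comes with a -30.6 kcal/mol reaction energy between the minima at either end. The start is one located arrangement of the partners, in one conformer, which need not be the lowest. The potential approximates ωB97M-V in def2-TZVPD.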